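`[CH:7]#[N+:4][O-:3].C/[N:5]=[CH:9]/CC(F)F`

What does replacing hydrogen by vinyl on C7 do to the addition of `[CH:7]#[N+:4][O-:3]` to `C/N=C/CC(F)F`?

The one change is the group on C7: `[CH:7]#[N+:4][O-:3]` carries a hydrogen there and `C=C[C:7]#[N+:4][O-:3]` carries a vinyl group, while the other molecule, `C/[N:5]=[CH:9]/CC(F)F`, stays the same in both reactions. The hydrogen member runs as `[CH:7]#[N+:4][O-:3].C/[N:5]=[CH:9]/CC(F)F>>C[N:5]1[CH:7]=[N:4][O:3][C@H:9]1CC(F)F` and the vinyl member as `C=C[C:7]#[N+:4][O-:3].C/[N:5]=[CH:9]/CC(F)F>>C=C[C:7]1=[N:4][O:3][C@H:9](CC(F)F)[N:5]1C`. In each, C7-N5 forms, O3-C9 forms, C7-N4 drops from a triple to a double bond and N5-C9 drops to a single bond. The product holds a five-membered ring of C7, N4, O3, C9 and N5. The varied group sits directly on C7, an atom that gains a bond, and O3 lies two bonds away from C7 through N4.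

Two things are open. How high is the barrier in each member? And how do the two transition states compare, bond by bond?

For the energies, here the level is ωB97M-V/def2-TZVP//B3LYP-D3(BJ)/def2-SVP in the gas phase, energies are told in electronic energy and a barrier is measured from the separated molecules, save where something else is named. The calculation finds that from the hydrogen member to the vinyl member the barrier in electronic energy above the separated molecules at ωB97M-V/def2-TZVP//B3LYP-D3(BJ)/def2-SVP in the gas phase goes down by 4.0 kcal/mol, from 11.8 kcal/mol to 7.8 kcal/mol. A second pair of barriers stands beside these: the barrier in electronic energy above the separated molecules at B3LYP-D3(BJ)/def2-SVP in the gas phase for the vinyl member, 2.7 kcal/mol, is lower than that for the hydrogen member, 6.9 kcal/mol.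

Now the transition states. For them, by bond order is meant the Wiberg bond order in the IAO basis, at B3LYP-D3(BJ)/def2-SVP. The vinyl group stands on C7. The bond to ask about next is C7-N5, the one formed at that atom. How long is it in each member, and how long is O3-C9 at the other end of the ring? The optimised structures have 1.99 Å for C7-N5 and 2.62 Å for O3-C9 at the transition state of the hydrogen member, and 2.02 Å for C7-N5 and 2.53 Å for O3-C9 at the transition state of the vinyl member. The two members are about the same in the C7-N5 distance and the mean share of their change in bond order that the two forming bonds have made, all at the transition state. And what of O3-C9 in the two members? O3-C9 at the transition state of the hydrogen member, 2.62 Å, is longer than that bond at the transition state of the vinyl member, 2.53 Å.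

Within the hydrogen member, which of the two new bonds has come further? C7-N5 is further along than O3-C9 at the transition state of the hydrogen member. How evenly do the two new bonds develop in each structure? The calculation puts a synchronicity of 0.60 at the transition state of the hydrogen member beside a synchronicity of 0.65 at the transition state of the vinyl member. And where on the path do these saddle points lie? Here the transition state is early in both members.

Where does the step end, with the five-membered ring closed? As computed, the reaction energy in electronic energy between the separate, relaxed molecules of the two sides at ωB97M-V/def2-TZVP//B3LYP-D3(BJ)/def2-SVP in the gas phase for the hydrogen member, -45.5 kcal/mol, is lower than that for the vinyl member, -44.4 kcal/mol.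

Which distance at the transition state goes along with the barrier in this pair?

In this pair the lower barrier in electronic energy above the separated molecules at ωB97M-V/def2-TZVP//B3LYP-D3(BJ)/def2-SVP in the gas phase goes with the shorter O3-C9 distance at the transition state.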